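Look at the reactant `COC(=O)[C:5]([CH2:1][O:7][CH:2]=[CH2:3])=[CH2:8]` and see what sits where. C5 carries a methyl ester group, a methylene end C8 by a double bond, and the methylene C1. C1 is joined to O7, and O7 bears the vinyl group made of C2 and C3. Neither C2 nor C3 has any substituent beyond hydrogen.

Which bonds must change to reach `COC(=O)[C:5](=[CH2:1])[CH2:8][CH2:3][CH:2]=[O:7]`? C3-C8 forms and O7-C1 breaks. C2-O7 rises to a double bond, and C1-C5 rises to a double bond too. C3-C2 drops to a single bond, and so does C5-C8. Count the reacting atoms and you find six; in the transition state they make a ring with the chair shape.

What would you expect from the structures alone? The forecaster reasoned that the ester group on C5 could stabilise whatever partial charge or radical character develops at that carbon. It expected the barrier to lie somewhat below that of an allyl vinyl ether without such a group. The forecaster thought that the unsubstituted vinyl side would add no further help. For the reaction energy, the forecaster argued from bond bookkeeping that a strong carbonyl group should pay for what is given up. It also reasoned that the new double bond would stay next to the ester group, so that no conjugation should be lost. A clearly exothermic step was expected.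

Now you need a convention: barriers are counted from the reactant at its lowest located minimum; unless something else is named they are given in electronic energy, in the gas phase, at ωB97M-V/def2-TZVP//B3LYP-D3(BJ)/def2-SVP. For the climb the calculation gives a barrier of 29.7 kcal/mol in electronic energy above the reactant at its lowest located minimum at ωB97M-V/def2-TZVP//B3LYP-D3(BJ)/def2-SVP in the gas phase. On the barrier, the blind forecast of 27.0 kcal/mol for the barrier in electronic energy above the reactant at its lowest located minimum at ωB97M-V/def2-TZVP//B3LYP-D3(BJ)/def2-SVP in the gas phase came out 2.7 kcal/mol too low. On the energy of the whole step, the blind forecast of -17.0 kcal/mol for the reaction energy in electronic energy between the separate, relaxed molecules of the two sides at ωB97M-V/def2-TZVP//B3LYP-D3(BJ)/def2-SVP in the gas phase came out 1.2 kcal/mol too high, which counts as a hit.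

Is that the only barrier you can quote for this saddle point? It is one of several. Take the kinds of energy in turn. According to the calculation, going from electronic energy to electronic energy with zero-point energy lowers the barrier by 1.1 kcal/mol. Next, going from electronic energy to enthalpy lowers the barrier by 1.6 kcal/mol. The free energy of activation is the free energy of the transition state minus that of the reactant, with thermal and entropic terms included. In the harmonic treatment, going from electronic energy to free energy (harmonic, 1 atm) moves the barrier by 0.0 kcal/mol, which counts as about the same. What if the low modes are handled after Grimme and the standard state is changed as well? Then the calculation gives a barrier of 29.4 kcal/mol in free energy (low modes after Grimme, 1 M) above the reactant at its lowest located minimum at ωB97M-V/def2-TZVP//B3LYP-D3(BJ)/def2-SVP in the gas phase.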